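`C[C:7](=[O:5])[C@H:8](C1CCCC1)[SiH3:4]`

Si4-O5 has to be made and Si4-C8 has to be broken in `C[C:7](=[O:5])[C@H:8](C1CCCC1)[SiH3:4]>>C/[C:7]([O:5][SiH3:4])=[CH:8]\C1CCCC1`. As drawn, from left to right, this step is a 1,3-shift of a silyl group from carbon to oxygen. The molecule on the left is a ketone: C7 carries a methyl group, is double-bonded to O5 and is singly bonded to C8. C8 is a stereocentre with four different partners: C7, Si4, a hydrogen and a cyclopentyl ring attached through one of its carbons. Si4 belongs to a silyl group and bears three hydrogens besides its bond to C8. O5 has C7 as its sole partner on this side. The molecule on the right is a silyl enol ether, in which O5 links C7 to Si4. C7-O5 drops to a single bond, and C8-C7 rises to a double bond. In the product, C7 holds the methyl group, O5 and C8, while C8 holds a hydrogen, the cyclopentyl ring and C7; with these three partners, C8 is no longer a stereocentre. The double bond is drawn with a defined geometry: the methyl group on C7 and the cyclopentyl ring on C8 stand on the same side, and O5 stands opposite the ring. One set of geometries, optimised at B3LYP-D3(BJ)/def2-SVP, serves both levels; reaction energies are differences between the reactant and the product, each at its lowest located minimum; the energies are electronic, in the gas phase. This step's reaction energy reads -5.9 kcal/mol at B3LYP-D3(BJ)/def2-SVP and -7.8 kcal/mol at ωB97M-V/def2-TZVP: a shift of -1.9 kcal/mol. For this class (203 counted steps), the shift has its median at -1.8 kcal/mol; -2.6 kcal/mol to -0.4 kcal/mol holds eight of ten; among those counted, this step lies inside that span. On a further step of the class, the reaction energy at ωB97M-V/def2-TZVP is estimated as the one at B3LYP-D3(BJ)/def2-SVP less 1.8 kcal/mol, usually to within 1.4 kcal/mol (how far that span reaches from its median); the margin tells how well the one level can stand in for the other in this class, not how accurate either is. This step by the rule: -5.9 kcal/mol less 1.8 kcal/mol comes to -7.7 kcal/mol; at ωB97M-V/def2-TZVP the calculation gives -7.8 kcal/mol; the difference, 0.1 kcal/mol, is inside the margin.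

How often such an estimate holds was counted on some computed cases of the class; for further cases it may hold less often.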